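What could be seen beforehand? Only the drawn reaction `[H]/N=[C:6](\C[NH:8][CH2:7][OH:3])[CH:2]=C>>[O:3]=[CH2:7].[H]/N=[CH:6]\C[NH:8][CH:2]=C`, the list of bonds that change, and the method that was to be applied. No energy, no length and no bond order was at hand. The reactant `[H]/N=[C:6](/[CH:2]=C)C[NH:8][CH2:7][OH:3]` carries a hydroxymethyl group on the amine nitrogen N8 and a vinyl group on the imine carbon C6. The products are `[CH2:7]=[O:3]` and `[H]/N=[CH:6]\C[NH:8][CH:2]=C`. In the step C6-H3 forms and N8-C2 forms, while O3-H3 breaks, C7-N8 breaks and C6-C2 breaks. C7-O3 rises to a double bond.

How did the reasoning go from there? The forecaster pictured a chain of events in one reorganisation. It reasoned that the hydroxyl hydrogen would go to the imine carbon as the vinyl carbon swings from carbon to nitrogen. The forecaster thought that the nitrogen would then let the methylene carbon go as a carbonyl compound. The forecaster argued that breaking three strong single bonds while the new ones are only partly made should be costly. It thought that the vinyl group could ease the migration by bridging the two atoms between which it moves. A high barrier was therefore expected.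

What was expected of the geometry? The carbon-carbon bond to the migrating group should be stretched but still present at the saddle point. The new nitrogen-carbon bond should be somewhat longer than that, since the forecaster assumed that the attack of nitrogen would trail the cleavage. The forecaster judged making and breaking to be in balance, and it concluded that the transition state would be central.

Where do the atoms stand at the saddle point? The reacting atoms form a ring of six atoms there. The migrating carbon starts with C6-C2 at 1.48 Å at the reactant end of the path, and the optimised saddle point has C6-C2 at 2.16 Å at the transition state. On this cleaving bond, the forecast of 2.05 Å for C6-C2 is 0.11 Å shorter than the calculated value and counts as a hit.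

How close has nitrogen come to the vinyl carbon? The same structure shows N8-C2 at 1.54 Å, to be set beside N8-C2 at 1.39 Å at the product end of the path. The blind forecast of 2.10 Å for N8-C2 at the transition state is 0.56 Å longer than the calculated value.

What of the hydrogen and the formaldehyde unit? The saddle point keeps O3-H3 at 0.98 Å and C6-H3 at 2.17 Å. The link from nitrogen to the methylene carbon appears as C7-N8 at 1.51 Å.

How high is the saddle point? A convention is needed for the energies: what follows is electronic energy at ωB97M-V/def2-TZVP on geometries from B3LYP-D3(BJ)/def2-SVP in the gas phase wherever nothing else is named, with each barrier counted from the minimum at the reactant end of the path. The climb comes out as a 91.9 kcal/mol barrier in electronic energy above the minimum at the reactant end of the path at ωB97M-V/def2-TZVP//B3LYP-D3(BJ)/def2-SVP in the gas phase. As to its height, the blind forecast of 62.0 kcal/mol for the barrier in electronic energy above the minimum at the reactant end of the path at ωB97M-V/def2-TZVP//B3LYP-D3(BJ)/def2-SVP in the gas phase lies 29.9 kcal/mol under the calculated value. The step ends with a reaction energy of 20.3 kcal/mol in electronic energy between the minima at the two ends of the path at ωB97M-V/def2-TZVP//B3LYP-D3(BJ)/def2-SVP in the gas phase.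

How far have the bonds come? For the terms used, the charges are IAO charges and the bond orders are of Wiberg's kind, in the IAO basis, at B3LYP-D3(BJ)/def2-SVP. Around the migrating carbon, N8-C2 stands at 74% of its change in bond order at the transition state, and C6-C2 stands at 66% of its change in bond order. The guess that the attack of nitrogen would trail the cleavage, leaving N8-C2 longer than C6-C2, does not hold. For the hydrogen transfer, O3-H3 stands at 9% of its change in bond order, and C6-H3 stands at 5% of its change in bond order. For the bond that releases formaldehyde, C7-N8 stands at 13% of its change in bond order. On average the several forming and breaking bonds stand at 34% of their change in bond order. Regarding the place of the saddle point on the path, the blind forecast that the transition state would be central does not hold: this is an early transition state.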